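`C/[N:9]=[N+:4](\C)[N-:3]C(=O)C(F)(F)F.C[C:2]#[C:5]CC#N>>C[N:9]1[N:4](C)[N:3](C(=O)C(F)(F)F)[C:2](C)=[C:5]1CC#N`

`COC(=O)[N-:3]/[N+:4](C)=[N:9]/C.C[C:2]#[C:5]CC#N>>COC(=O)[N:3]1[N:4](C)[N:9](C)[C:5](CC#N)=[C:2]1C`

One class holds both reactions shown: taken from left to right as drawn, either one is a 1,3-dipolar cycloaddition of an azimine to an alkyne.

The trifluoroacetyl member and the methoxycarbonyl member start from the same alkyne, with a methyl group on C2 and a methylene carrying a cyano group on C5. Each member pairs it with a chain of three nitrogens, N9, N4 and N3. N9 bears a methyl group and is double-bonded to N4; N4 bears a methyl group and the formal plus charge; N3 bears the formal minus charge. The left-hand side of each reaction is therefore two molecules. The right-hand side is one molecule, a five-membered ring made of N9, N4, N3, C2 and C5, carrying no formal charges. The new bonds in both reactions are N9-C5 and N3-C2, and through them the ring closes. As drawn, no link between two atoms is gone from the right-hand side. N9-N4 drops to a single bond, and the triple bond C5-C2 appears as a double bond in the ring.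

The one group that is changed sits on N3. In the trifluoroacetyl member it is a carbonyl carrying a trifluoromethyl group; in the methoxycarbonyl member it is a carbonyl carrying a methoxy group. On both sides of each reaction, its carbonyl carbon is bonded directly to N3, an atom that gains a new bond. In the ring, N3 lies between C2 and N4.

For both members the reaction energy is taken between the separate, relaxed molecules of the two sides, right-hand side less left-hand side; reaction energies are ranked with their signs, the more negative being the lower, and not ranked at 1.0 kcal/mol or less apart; the level B3LYP-D3(BJ)/def2-SVP and the gas phase are common to the four reaction energies; the four numbers rest on the structures optimised at B3LYP-D3(BJ)/def2-SVP, on which the harmonic frequencies are computed at the same level; in the free energies the temperature is 298.15 K and each molecule is an ideal gas at 1 atm; a product that is one molecule has less free motion than the two reactants had, and only the free energy counts that loss of entropy. For the reaction energy in electronic energy the calculation returns -65.4 kcal/mol for the trifluoroacetyl member and -66.5 kcal/mol for the methoxycarbonyl member, so that the methoxycarbonyl member lies 1.1 kcal/mol lower. The trifluoroacetyl member's reaction energy in free energy amounts to -45.4 kcal/mol, the methoxycarbonyl member's to -48.3 kcal/mol, so that the methoxycarbonyl member lies 2.9 kcal/mol lower. The difference, the methoxycarbonyl member's reaction energy less the trifluoroacetyl member's, is what a formal exchange would cost or give: the methoxycarbonyl member's reaction forwards together with the trifluoroacetyl member's backwards. As the kind of energy changes, the trifluoroacetyl member's reaction energy shifts by +20.0 kcal/mol, the methoxycarbonyl member's by +18.2 kcal/mol; that takes the difference from -1.1 kcal/mol to -2.9 kcal/mol: a change of 1.8 kcal/mol. For 570 pairs from 377 reactions of the class, a pair's difference changes by a median of 0.7 kcal/mol, against 17.1 kcal/mol for a reaction energy alone, both as sizes; in eight pairs out of ten the change is 1.3 kcal/mol or less; 447 pairs can be ranked in electronic energy, and in free energy the ranking is unchanged in 418, reversed in 1 and lost, as too close, in 28; this pair was itself counted. Given a further pair from this class, the difference in free energy can be put equal to the one in electronic energy, a rule that is off by 1.3 kcal/mol or less eight times out of ten; the ranking is kept in 418 of 447 ranked pairs; one reaction energy alone shifts by 17.1 kcal/mol in the median, at least double the 0.7 kcal/mol of a difference; whether the harmonic treatment is right in itself, these counts do not say. For this pair the rule is off by 1.8 kcal/mol, a miss outside the 1.3 kcal/mol that covers eight pairs in ten; the methoxycarbonyl member stays the lower member, in electronic energy and in free energy.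

How often such an estimate holds was counted on some computed cases of the class; for further cases it may hold less often.

On the same geometries the more reliable ωB97M-V/def2-TZVP gives electronic reaction energies of -62.8 kcal/mol for the trifluoroacetyl member and -65.1 kcal/mol for the methoxycarbonyl member.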